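`CC[C:1](=O)[O:3]/[C:9](C)=[N:6]/COC`

The first thought on seeing these structures goes to the propanoyl group, which sits on O3 on the left and on N6 on the right: `CC[C:1](=O)[O:3]/[C:9](C)=[N:6]/COC>>CC[C:1](=O)[N:6](COC)[C:9](C)=[O:3]`. On the left, C1 carries its carbonyl oxygen and the ethyl group and is joined to O3. O3 is joined to C9, which bears a methyl group and is double-bonded to N6. N6 carries the methoxymethyl group. On the right, N6 holds both C1 and C9, and C9 is double-bonded to O3, so N6 carries two carbonyl groups. The change at C1 is plain from the drawing: N6-C1 forms and O3-C1 breaks.

As drawn, from left to right, this step is a Mumm rearrangement.

What kind of path should this be? The forecaster reasoned that the acyl group would move within one molecule. It concluded that the shift would happen in a single concerted event. The forecaster pictured C1 bridging O3 and N6 at the transition state, in a cyclic arrangement of C1, O3, C9 and N6.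

What should such a crossing cost? The forecaster judged the product with its two carbonyl groups to be more stable than the reactant. It argued that the reaction should release much energy. It reasoned that C1 would have to become close to pentacoordinate (a mistake, since a bridging C1 is only tetracoordinate) with its carbonyl bent out of plane. The forecaster concluded that this would charge the step a toll even with that driving force, and it guessed a value for the barrier on those lines.

How should the exchanging bonds look at the top? The forecaster thought the two bonds changing partners at C1 would be comparable in strength. It reasoned that N6 and O3 were heteroatoms of similar size. The forecaster concluded that the transition state should be balanced, and it guessed a value for each bond: the forming one somewhat long and the breaking one already stretched. It expected the transition state to lie centrally between reactant and product.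

How do the two ends of the path compare, and how high is the crossing? Energies are given in free energy (low modes after Grimme, 1 atm) at ωB97M-V/def2-TZVP//B3LYP-D3(BJ)/def2-SVP in the gas phase and a barrier is counted from the minimum at the reactant end of the path, unless something else is named. The step comes with a reaction energy that comes to -17.7 kcal/mol in free energy (low modes after Grimme, 1 atm) between the minima at the two ends of the path at ωB97M-V/def2-TZVP//B3LYP-D3(BJ)/def2-SVP in the gas phase. The path runs in one stage. The climb on that path comes out as a barrier that comes to 15.5 kcal/mol in free energy (low modes after Grimme, 1 atm) above the minimum at the reactant end of the path at ωB97M-V/def2-TZVP//B3LYP-D3(BJ)/def2-SVP in the gas phase. The blind forecast of 28.0 kcal/mol for the barrier in free energy (low modes after Grimme, 1 atm) above the minimum at the reactant end of the path at ωB97M-V/def2-TZVP//B3LYP-D3(BJ)/def2-SVP in the gas phase turned out 12.5 kcal/mol too high.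

What do the two bonds at C1 measure? For the bond that forms, the product structure has N6-C1 measuring 1.43 Å at the product end of the path. The optimised saddle structure has N6-C1 measuring 1.92 Å at the transition state. The forecast of 1.80 Å for N6-C1 turned out 0.12 Å too short, which counts as a hit.

For the bond that breaks, the calculation has O3-C1 measuring 1.40 Å at the reactant end of the path. The optimised saddle structure has O3-C1 measuring 1.74 Å at the transition state. The forecast of 1.85 Å for O3-C1 turned out 0.11 Å too long, which counts as a hit.

How is charge spread over the three atoms of the exchange? The charges are IAO charges and the bond orders are of Wiberg's kind, in the IAO basis, at B3LYP-D3(BJ)/def2-SVP. The reactant has N6 with a charge of -0.39 e at the reactant end of the path, and the transition state has N6 with a charge of -0.34 e at the transition state. Likewise the reactant has O3 with a charge of -0.34 e at the reactant end of the path, and the transition state has O3 with a charge of -0.41 e at the transition state. The acyl carbon completes the set: the reactant has C1 with a charge of 0.54 e at the reactant end of the path, and the transition state has C1 with a charge of 0.50 e at the transition state.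

How far have the bonds come on the way across? At C1 the optimised structure has an N6-C1 bond order of 0.41 and an O3-C1 bond order of 0.50. At C9 the drawing shows a change as well: C9-O3 rises to a double bond and C9-N6 drops to a single bond. There the computed structure carries a C9-O3 bond order of 1.32 beside a C9-N6 bond order of 1.51. N6-C1 has covered 38% of the way to its product bond order. O3-C1 has covered 46% of the way to its product bond order. On average the two forming and breaking bonds stand at 42% of their change in bond order. The blind forecast that the transition state would be central holds: this is a central transition state.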